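Which bonds have to be made and broken in `CC(=O)[N-:9]/[N+:1](C)=[N:6]/C.C[CH:8]=[CH2:3]>>CC(=O)[N:9]1[N:1](C)[N:6](C)[C@H:8](C)[CH2:3]1`?

The step drawn here, read from left to right, is a 1,3-dipolar cycloaddition of an azimine to an alkene.

Two bonds form, N6-C8 and N9-C3, and the drawing breaks none outright. N1-N6 drops to a single bond, and C8-C3 drops to a single bond.

What does each molecule bring to those bonds? The azimine is a chain of three nitrogens, N9, N1 and N6. N9 carries an acetyl group and the formal negative charge. N1 carries a methyl group and the formal positive charge, and it is double-bonded to N6, which carries another methyl group. The alkene is propene: C8 bears the methyl group and one hydrogen, and C3 is the methylene end.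

What does the product look like? Its ring has five atoms, three nitrogens in a row and two carbons, and it carries no formal charge. C8 is a stereocentre, drawn as one configuration.

What shape does the saddle point take? The transition state is exo, with the methyl group on C8 as the reference group.

The zero of every barrier is the separated molecules; the level is B3LYP-D3(BJ)/def2-SVP throughout, and the kind of energy is electronic; no structure was relaxed in a solvent model: each such model acts on the gas-phase geometries as they are.

For this step a barrier of 6.0 kcal/mol in the gas phase stands beside one of 9.5 kcal/mol in a conductor-like polarizable continuum model of acetonitrile: a change of +3.5 kcal/mol.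

Among the steps counted for the class, 203 in all, this change of medium moves the barrier by +4.1 kcal/mol in the median; +1.7 kcal/mol to +6.3 kcal/mol covers eight of ten steps; this step, itself counted, lies within that span.

As for a further step of this class, to get the barrier in the conductor-like model of acetonitrile, add 4.1 kcal/mol to the one in the gas phase; the margin that goes with the estimate is 2.4 kcal/mol, the farthest that the span runs from its median; no error of a continuum model is in that margin, only the spread of the shift; with 2.4 kcal/mol of margin on 4.1 kcal/mol, eight cases of ten share the sign of the shift, while its size runs from +1.7 kcal/mol to +6.3 kcal/mol.

Carried out on this step, the rule gives 6.0 kcal/mol plus 4.1 kcal/mol, that is 10.1 kcal/mol, beside 9.5 kcal/mol computed in the conductor-like model of acetonitrile, so that 0.6 kcal/mol lies between the two, inside the margin; had nothing been added, 3.5 kcal/mol would lie between the two. With the geometries unchanged, a better level, ωB97M-V/def2-TZVP, gives this step a gas-phase barrier of 13.0 kcal/mol.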